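`C/[CH:5]=[CH:1]/[CH:2]=[CH2:7].O=C[C:8](Cl)=[CH2:3]`

Let us put on the board the ring of atoms in which the bonds change: at the saddle point, six atoms make up that ring, namely C5, C1, C2, C7, C8 and C3. The reaction as drawn is `C/[CH:5]=[CH:1]/[CH:2]=[CH2:7].O=C[C:8](Cl)=[CH2:3]>>C[C@@H:5]1[CH:1]=[CH:2][CH2:7][C@:8](Cl)(C=O)[CH2:3]1`. As drawn, from left to right, this step is a Diels-Alder reaction.

We read the drawing atom by atom. The open chain `[CH2:7]=[CH:2]/[CH:1]=[CH:5]/C` carries a methyl group on C5, and C7 is its methylene end. Its partner `[CH2:3]=[C:8](Cl)C=O` carries chlorine and a formyl group on C8, and C3 is its methylene end. Two bonds form: C7-C8 and C5-C3. Along the chain, C2-C1 rises to a double bond, C7-C2 drops to a single bond and C1-C5 drops to a single bond. In the partner, C8-C3 drops to a single bond.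

The saddle point is endo, with the formyl group s-cis to the reacting C8-C3 double bond. We have it and the minima on both sides as optimised at B3LYP-D3(BJ)/def2-SVP, and every other level here is a single point on those geometries. How high is the barrier at the geometry's own level? What energy separates the two sides? And how far do these numbers differ from one level to the next?

We fix the convention on the board. The level is B3LYP-D3(BJ)/def2-SVP in the gas phase, the energies are given in electronic energy and a barrier is counted from the separated molecules, unless something else is named. For this step the calculation gives a barrier of 8.9 kcal/mol at B3LYP-D3(BJ)/def2-SVP in the gas phase, in electronic energy, above the separated molecules. Beside it we write a reaction energy of -45.6 kcal/mol at B3LYP-D3(BJ)/def2-SVP in the gas phase, in electronic energy, between the separate, relaxed molecules of the two sides.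

The next row of the board holds a barrier of 19.1 kcal/mol at B3LYP/6-31G(d)//B3LYP-D3(BJ)/def2-SVP in the gas phase, in electronic energy, above the separated molecules. In the same row stands a reaction energy of -35.5 kcal/mol at B3LYP/6-31G(d)//B3LYP-D3(BJ)/def2-SVP in the gas phase, in electronic energy, between the separate, relaxed molecules of the two sides. We note the shift for this row: in electronic energy in the gas phase, the change from B3LYP-D3(BJ)/def2-SVP to B3LYP/6-31G(d)//B3LYP-D3(BJ)/def2-SVP raises the barrier, counted from the separated molecules, by 10.2 kcal/mol.

Then we write a barrier of 9.5 kcal/mol at PBE0-D3(BJ)/def2-TZVP//B3LYP-D3(BJ)/def2-SVP in the gas phase, in electronic energy, above the separated molecules. This row also carries a reaction energy of -48.9 kcal/mol at PBE0-D3(BJ)/def2-TZVP//B3LYP-D3(BJ)/def2-SVP in the gas phase, in electronic energy, between the separate, relaxed molecules of the two sides. Its shift comes next: in electronic energy in the gas phase, the change from B3LYP-D3(BJ)/def2-SVP to PBE0-D3(BJ)/def2-TZVP//B3LYP-D3(BJ)/def2-SVP moves the barrier, counted from the separated molecules, by 0.6 kcal/mol: the two values count as about the same.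

Another row opens with a barrier of 12.4 kcal/mol at M06-2X/6-311+G(d,p)//B3LYP-D3(BJ)/def2-SVP in the gas phase, in electronic energy, above the separated molecules. Its second entry is a reaction energy of -48.3 kcal/mol at M06-2X/6-311+G(d,p)//B3LYP-D3(BJ)/def2-SVP in the gas phase, in electronic energy, between the separate, relaxed molecules of the two sides. Once again we note the shift: in electronic energy in the gas phase, the change from B3LYP-D3(BJ)/def2-SVP to M06-2X/6-311+G(d,p)//B3LYP-D3(BJ)/def2-SVP raises the barrier, counted from the separated molecules, by 3.5 kcal/mol.

The last row of the board has a barrier of 15.8 kcal/mol at ωB97M-V/def2-TZVP//B3LYP-D3(BJ)/def2-SVP in the gas phase, in electronic energy, above the separated molecules. Beside that stands a reaction energy of -47.2 kcal/mol at ωB97M-V/def2-TZVP//B3LYP-D3(BJ)/def2-SVP in the gas phase, in electronic energy, between the separate, relaxed molecules of the two sides. We close the row with its shift: in electronic energy in the gas phase, the change from B3LYP-D3(BJ)/def2-SVP to ωB97M-V/def2-TZVP//B3LYP-D3(BJ)/def2-SVP raises the barrier, counted from the separated molecules, by 6.9 kcal/mol.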